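To get from left to right in `CS[C:3](=[S:8])[O:4][c:6]1ccccc1C(C)=O>>CS[C:3]([S:8][c:6]1ccccc1C(C)=O)=[O:4]`, you have to make C6-S8 and break C6-O4. What else must happen in the drawing? Look at the atoms around C3. On the left, C3 carries a double bond to S8 and a single bond to O4. On the right, the two have traded places: O4-C3 rises to a double bond and C3-S8 drops to a single bond. C6 is a carbon of the six-membered ring, and the acetyl group stands on the ring carbon next to it. The methylsulfanyl group on C3 stays attached throughout.

The step drawn here, read from left to right, is a 1,3 shift of an aryl group from oxygen to sulfur in O-aryl thiono compounds.

You now have two open questions. How high is the saddle point on the way across? And how far does that number differ from one level to another? The saddle point and the minima on both sides were optimised at B3LYP-D3(BJ)/def2-SVP. Every other level you meet here is a single point on those geometries.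

Let's fix the convention: unless something else is named, an energy here is an electronic energy at B3LYP-D3(BJ)/def2-SVP in the gas phase and a barrier is counted from the reactant at its lowest located minimum. So what does the geometry's own level say about the crossing? The calculation gives a barrier that comes to 38.7 kcal/mol above the reactant at its lowest located minimum, in electronic energy at B3LYP-D3(BJ)/def2-SVP in the gas phase. And what about the two ends of the step? Here you have a -10.6 kcal/mol reaction energy between the reactant and the product, each at its lowest located minimum, in electronic energy at B3LYP-D3(BJ)/def2-SVP in the gas phase.

Now to the single points, one name at a time. Start with B3LYP-D3(BJ)/6-31G(d), where the name of the functional stays and the basis set changes. What is the barrier now? You read off a barrier that comes to 38.0 kcal/mol above the reactant at its lowest located minimum, in electronic energy at B3LYP-D3(BJ)/6-31G(d)//B3LYP-D3(BJ)/def2-SVP in the gas phase. The two ends are separated by a -9.9 kcal/mol reaction energy between the reactant and the product, each at its lowest located minimum, in electronic energy at B3LYP-D3(BJ)/6-31G(d)//B3LYP-D3(BJ)/def2-SVP in the gas phase. Set that barrier beside the first one: in electronic energy in the gas phase, the change from B3LYP-D3(BJ)/def2-SVP to B3LYP-D3(BJ)/6-31G(d)//B3LYP-D3(BJ)/def2-SVP moves the barrier, counted from the reactant at its lowest located minimum, by 0.7 kcal/mol: the two values count as about the same.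

Next, keep that basis set and change the name of the functional, which brings you to M06-2X/6-31G(d). What do you find there? The saddle point lies at a barrier that comes to 42.9 kcal/mol above the reactant at its lowest located minimum, in electronic energy at M06-2X/6-31G(d)//B3LYP-D3(BJ)/def2-SVP in the gas phase. For the two ends, the single points yield a -8.1 kcal/mol reaction energy between the reactant and the product, each at its lowest located minimum, in electronic energy at M06-2X/6-31G(d)//B3LYP-D3(BJ)/def2-SVP in the gas phase. Again, set the barrier beside the first one: in electronic energy in the gas phase, the change from B3LYP-D3(BJ)/def2-SVP to M06-2X/6-31G(d)//B3LYP-D3(BJ)/def2-SVP raises the barrier, counted from the reactant at its lowest located minimum, by 4.2 kcal/mol.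

One level remains, and it returns to the basis set of the optimisation under a different functional. How high is the saddle point this time? Here you get a barrier that comes to 42.0 kcal/mol above the reactant at its lowest located minimum, in electronic energy at ωB97X-D/def2-SVP//B3LYP-D3(BJ)/def2-SVP in the gas phase. Between the two ends stands a -10.4 kcal/mol reaction energy between the reactant and the product, each at its lowest located minimum, in electronic energy at ωB97X-D/def2-SVP//B3LYP-D3(BJ)/def2-SVP in the gas phase. The last comparison closes the round: in electronic energy in the gas phase, the change from B3LYP-D3(BJ)/def2-SVP to ωB97X-D/def2-SVP//B3LYP-D3(BJ)/def2-SVP raises the barrier, counted from the reactant at its lowest located minimum, by 3.3 kcal/mol.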